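`C[SiH:9](C)[C@H:3]1[CH:7]=[CH:4][CH:6]=[C:5]1c1ccc(Cl)cc1`

The ring here is a five-membered carbon ring with two double bonds. A dimethylsilyl group sits on C3, which also carries one hydrogen, and a chlorophenyl group sits on the neighbouring ring carbon C5. The reaction as drawn is `C[SiH:9](C)[C@H:3]1[CH:7]=[CH:4][CH:6]=[C:5]1c1ccc(Cl)cc1>>C[SiH:9](C)[C@@:5]1(c2ccc(Cl)cc2)[CH:3]=[CH:7][CH:4]=[CH:6]1`. As drawn, from left to right, this step is a [1,5]-sigmatropic shift of a silyl group around a cyclopentadiene ring.

Reading the two sides against each other, Si9-C5 forms and Si9-C3 breaks. Around the ring, C3-C7 rises to a double bond, C6-C4 rises to a double bond, C5-C6 drops to a single bond and C4-C7 drops to a single bond. In the product, C5 carries both the silicon and the chlorophenyl group, and C3 keeps its hydrogen.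

Three practical questions come up. How high is the climb for the silicon to get from C3 to C5? How much does that figure move when I change the kind of energy I quote? And where does the step end, relative to where it began?

Throughout, energies are given in electronic energy at ωB97M-V/def2-TZVP//B3LYP-D3(BJ)/def2-SVP in the gas phase, unless something else is named, and a barrier is counted from the reactant at its lowest located minimum. The bare electronic energy is the place to start, and for this shift the calculation has a barrier of 14.9 kcal/mol in electronic energy above the reactant at its lowest located minimum at ωB97M-V/def2-TZVP//B3LYP-D3(BJ)/def2-SVP in the gas phase. Zero-point energy is the next thing to put in, and the climb then comes out as a barrier of 14.6 kcal/mol in electronic energy with zero-point energy above the reactant at its lowest located minimum at ωB97M-V/def2-TZVP//B3LYP-D3(BJ)/def2-SVP in the gas phase. Enthalpy is the next kind of energy, and here the step has a barrier of 14.2 kcal/mol in enthalpy above the reactant at its lowest located minimum at ωB97M-V/def2-TZVP//B3LYP-D3(BJ)/def2-SVP in the gas phase.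

Free energy is the kind a synthetic chemist tends to read, and the same saddle point stands at a barrier of 15.4 kcal/mol in free energy (harmonic, 1 atm) above the reactant at its lowest located minimum at ωB97M-V/def2-TZVP//B3LYP-D3(BJ)/def2-SVP in the gas phase. Going from electronic energy to free energy (harmonic, 1 atm) at B3LYP-D3(BJ)/def2-SVP in the gas phase moves the barrier, counted from the reactant at its lowest located minimum, by 0.5 kcal/mol, which counts as about the same.

The treatment of low modes after Grimme places the entropy of each vibration between that of a harmonic oscillator and that of a free rotor, closer to the rotor the softer the vibration, and it leaves zero-point energy and enthalpy harmonic. With that treatment the step has a barrier of 15.1 kcal/mol in free energy (low modes after Grimme, 1 atm) above the reactant at its lowest located minimum at ωB97M-V/def2-TZVP//B3LYP-D3(BJ)/def2-SVP in the gas phase.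

The standard state is the remaining switch, and with the harmonic treatment the step has a barrier of 15.4 kcal/mol in free energy (harmonic, 1 M) above the reactant at its lowest located minimum at ωB97M-V/def2-TZVP//B3LYP-D3(BJ)/def2-SVP in the gas phase. The Grimme treatment on that same standard state gives a barrier of 15.1 kcal/mol in free energy (low modes after Grimme, 1 M) above the reactant at its lowest located minimum at ωB97M-V/def2-TZVP//B3LYP-D3(BJ)/def2-SVP in the gas phase.

That leaves the end of the step. The shift has a reaction energy in electronic energy between the minima at the two ends of the path at ωB97M-V/def2-TZVP//B3LYP-D3(BJ)/def2-SVP in the gas phase that comes to 4.4 kcal/mol. The geometry method has a reaction energy in electronic energy between the minima at the two ends of the path at B3LYP-D3(BJ)/def2-SVP in the gas phase that comes to 6.3 kcal/mol.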